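The groups on and next to the reacting atoms can be read off the reaction as drawn, `C[C@:7](N)([O:8]N)[CH2:2][CH3:6]>>C[C:7](N)([CH3:6])[CH2:2][O:8]N`. What changes in this step is this: a carbon-carbon bond forms, a carbon-oxygen bond forms, a carbon-carbon bond breaks and a carbon-oxygen bond breaks; the class of this step holds steps that start from one molecule, taken from two public data sets and computed anew, that share one pattern of such changes with it. For the class it counts which bonds change and which of them share an atom, nothing else in the molecule; no member has more than 10 non-hydrogen atoms. The reactant, `[CH3:6][CH2:2][C@@:7](C)(N)[O:8]N`, is an open chain built around C7, which carries four different substituents: a methyl group, an amino group, the oxygen O8 and the methylene carbon C2. C7 is the one stereocentre of the molecule. O8 stands between C7 and a second amino nitrogen, and its only two bonds are those to C7 and to that nitrogen. C2 is bonded to C7 and carries two hydrogens and the methyl carbon C6, which gives C7 an ethyl group made up of C2 and C6. Four labelled atoms carry the bond changes. The C2-C6 bond breaks, and the C7-O8 bond breaks. The C7-C6 bond forms, and the C2-O8 bond forms. In the product, `C[C:7]([CH3:6])(N)[CH2:2][O:8]N`, C7 bears C6 as a new methyl group, identical to the methyl group already drawn on it, and the stereocentre is gone. The methylene carbon C2 now bears O8 with its amino nitrogen. At the saddle point, C7, C2, C6 and O8 form a ring of four atoms. In this class one molecule passes through the saddle point; its barriers here are measured from the minimum at the reactant end of the path, at B3LYP-D3(BJ)/def2-SVP, gas phase, on that level's own geometries and harmonic frequencies. At absolute zero the vibrations still hold energy, the zero-point energy; its change up to the saddle point corrects the electronic barrier. This step's barrier: 87.5 kcal/mol in electronic energy, 83.4 kcal/mol with zero-point energy; the correction is -4.1 kcal/mol. The class is counted over 92 steps: their median correction is -4.3 kcal/mol, and four in five of them fall between -5.2 kcal/mol and -3.1 kcal/mol; the step told here lies inside that range. For a further step of the class: its electronic barrier less 4.3 kcal/mol, margin 1.2 kcal/mol: enough in at least four of five counted steps. Checked on this step itself: 83.2 kcal/mol from the rule, 83.4 kcal/mol from the calculation, a distance of 0.2 kcal/mol, inside the margin.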